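What has to happen to the bonds in `CC(C)O[C@:8]1(C)[CH:7]=[CH:2][O:6]1>>CC(C)O/[C:8](C)=[CH:7]/[CH:2]=[O:6]`, and how high is the barrier?

Good question, and the place to start is the list of bonds. O6-C8 breaks. O6-C2 rises to a double bond. C7-C8 rises to a double bond. C2-C7 drops to a single bond. No bond forms between atoms that were apart in the reactant. This is a ring opening: one bond is lost outright and three others change their order.

Now read the reactant as drawn. It holds a ring of four atoms, running from O6 to C2, on to C7, on to C8 and back to O6. Every bond of that ring stands on the list you just heard, so nothing in the ring is left as it was. C2 and C7 each carry one hydrogen and share the ring's double bond. C8 has four different neighbours: O6, C7, a methyl group and the isopropoxy oxygen, and it is drawn as a stereocentre.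

Now the product. The chain runs from C8 through C7 and C2 to O6, and it is open at the O6 end. C2 is an aldehyde carbon with O6 as its carbonyl oxygen, and C8 still bears its methyl group and its isopropoxy oxygen. C8 has three neighbours in the product, and its stereocentre is gone.

In curved-arrow terms, two electron pairs are relocated: the pair of O6-C8 and the second pair of C2-C7 end up as the second pairs of O6-C2 and C7-C8. Each hydrogen stays on its carbon, and both sides carry no formal charge. Reactant and product are isomers. All of this happens in the same step, so the height of one saddle point is what is left to ask.

No structure was relaxed in a solvent: each number there rests on single points at the gas-phase geometries and is set against the gas phase; energies are electronic, at B3LYP-D3(BJ)/def2-SVP, the barrier counted from the minimum at the reactant end of the path; 0.5 kcal/mol or less counts as about the same. For the opening of this ring, the calculation finds a barrier of 8.6 kcal/mol in the gas phase. For acetonitrile, the conductor-like model lowers the barrier by 2.4 kcal/mol; SMD lowers it by 2.1 kcal/mol. For toluene, the conductor-like model lowers the barrier by 1.3 kcal/mol; SMD lowers it by 1.0 kcal/mol. Of the two solvents in the conductor-like model, acetonitrile gives the lower barrier, by 1.1 kcal/mol. By charge is meant the IAO charge. The labelled atoms are O6, C2, C7 and C8, the ring atoms of the reactant as drawn: O6-C8 breaks, O6-C2 rises to a double bond, C7-C8 rises to a double bond, and C2-C7 drops to a single bond. Signs aside, the labelled atoms bear 0.29 e more charge at the transition state than at the reactant end of the path. Of every 100 steps computed alike whose labelled atoms bear over 0.10 e more charge, signs aside, at the transition state, acetonitrile in the conductor-like model lowers the barrier in 64, leaves it about the same in 20 and raises it in 16: this step is one of the 64 with the lower barrier; in SMD acetonitrile lowers this step's barrier.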